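`CC(C)CCC[S@H+:2][SiH2-:7]`

Note to self on this one: two bonds to track, Si7-H2, which forms, and S2-H2, which breaks, in `CC(C)CCC[S@H+:2][SiH2-:7]>>CC(C)CCC[S:2][SiH3:7]`. As drawn, from left to right, this step is a shift of a hydrogen from sulfur to silicon in the Lewis adduct of a silylene with a single thiol molecule, the second half of the insertion into the S-H bond, computed in the gas phase. Read the left side atom by atom. S2 holds three partners, the branched carbon chain, H2 and Si7, and bears a formal plus charge. Si7 holds S2 and two hydrogens of its own and bears a formal minus charge. The plus on S2 and the minus on Si7 cancel, and the whole molecule is neutral on both sides. Now the right side. S2 holds two partners, the chain and Si7, and neither atom bears a formal charge any more. Si7 holds S2 and three hydrogens, with the former H2 among them. So H2 has to pass from S2 to the neighbouring Si7, and those two atoms stay joined on both sides as drawn. The chain is drawn alike on both sides, and none of its bonds is on my list to track. Everything I need to follow therefore sits on three atoms: S2, Si7 and H2.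

Conventions for these notes, set down once. Energies are given in electronic energy at B3LYP-D3(BJ)/def2-SVP in the gas phase and a barrier is counted from the minimum at the reactant end of the path, unless something else is named. By bond order is meant the Wiberg bond order in the IAO basis, by charge the IAO charge.

Now along the path from the reactant end, with Si7 taking up H2 and S2 giving it away. Look at the two bonds to H2, Si7-H2 on the silicon side and S2-H2 on the sulfur side: at 22% of the stretch of the path in which the bonds change, the electronic energy at B3LYP-D3(BJ)/def2-SVP in the gas phase is 11.4 kcal/mol above the minimum at the reactant end of the path, with Si7-H2 at 2.04 Å (bond order 0.15), S2-H2 at 1.39 Å (0.83). Keep H2 in view from here on.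

Where does the transition state lie? The transition state comes at 59% of the stretch of the path in which the bonds change. How high is the climb up to it? The calculation gives a 14.7 kcal/mol barrier above the minimum at the reactant end of the path, in electronic energy at B3LYP-D3(BJ)/def2-SVP in the gas phase. Beside it stands an 18.9 kcal/mol barrier above the minimum at the reactant end of the path, in electronic energy at ωB97M-V/def2-TZVP//B3LYP-D3(BJ)/def2-SVP in the gas phase. How far have Si7-H2 and S2-H2 moved in bond order at that point? At the transition state the two forming and breaking bonds stand, on average, at 56% of their change in bond order; under 40% counts as early and over 60% as late, so it is central; the per cent of the stretch measures something else, the place on the way. For the atoms themselves, look again at H2 and its bonds to Si7 and S2: at 59% of the stretch of the path in which the bonds change, the electronic energy at B3LYP-D3(BJ)/def2-SVP in the gas phase is 14.7 kcal/mol above the minimum at the reactant end of the path, with Si7-H2 at 1.66 Å (bond order 0.53), S2-H2 at 1.62 Å (0.45). At 59% of that stretch the path is not yet at its end: the energy there lies 58.3 kcal/mol above the minimum at the product end of the path. The step carries a reaction energy that comes to -43.6 kcal/mol between the minima at the two ends of the path, in electronic energy at B3LYP-D3(BJ)/def2-SVP in the gas phase.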